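We start where the forecaster started, with the step as drawn on the board: `[CH2:8]=[N+:7]=[N-:2].COC[C:4]1=[CH:9]CCCC1>>COC[C@:4]12CCCC[C@H:9]1[N:2]=[N:7][CH2:8]2`. The step drawn here, read from left to right, is a 1,3-dipolar cycloaddition of a diazo compound to an alkene. Partner A is `[CH2:8]=[N+:7]=[N-:2]`, which bears N2, N7 and C8, and partner B is `COC[C:4]1=[CH:9]CCCC1`, which bears C4 and C9.

The forecaster pictured partner A as a nucleophilic dipole and partner B as an electron-rich alkene. It reasoned that the leading orbital interaction between them would be only mildly favourable.

Let us read the drawing carefully at this point. C4 carries the methoxymethyl group and C9 carries one hydrogen, and both sit in a ring of six atoms. C8 must bond to C4 and N2 must bond to C9, so two bonds form and a new ring of five atoms closes. C4-C9 drops to a single bond, and C8-N7 drops to a single bond too.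

The forecaster judged that the substituted ring double bond would add a cost at C4. It thought that the methoxymethyl group should stand in the way of C8. Both points were thought to add to the barrier above the complex of the partners, and the forecaster concluded with one figure for it.

Then comes the shape of the saddle point. The forecaster assumed a concerted asynchronous closure of the ring. It reasoned that C8-C4 should be the longer new bond at the transition state because it would reach the more substituted carbon. It reasoned that N2-C9 should be the shorter one. The forecaster expected a central transition state, neither early nor late.

Now we turn to the calculation and take the path as a whole. The path has a single stage. Our yardstick for the new bonds is C8-C4 at 1.53 Å at the product end of the path and N2-C9 at 1.49 Å. The motion across the top of the path has a single imaginary frequency of 467i cm-1. Of the stretching of the two forming bonds in the imaginary mode, C8-C4 makes up 63%, and of the stretching of the two forming bonds in the imaginary mode, N2-C9 makes up 37%.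

For the carbon-carbon contact we write down C8-C4 at 2.21 Å at the transition state. The forecast of 2.35 Å for C8-C4 was 0.14 Å too long, which counts as a hit. On the nitrogen side the calculation has N2-C9 at 2.27 Å. The forecast of 2.20 Å for N2-C9 was 0.07 Å too short, which counts as a hit. But the guess that C8-C4 would be the longer new bond at the transition state does not hold: it is slightly shorter than N2-C9.

How far have the bonds come? Before we answer, a word on terms: by bond order is meant the Wiberg bond order in the IAO basis, by charge the IAO charge, at B3LYP-D3(BJ)/def2-SVP. The two new bonds carry a C8-C4 bond order of 0.36 at the transition state and an N2-C9 bond order of 0.31. The bonds present from the start carry a C8-N7 bond order of 1.28, a C4-C9 bond order of 1.50 and an N7-N2 bond order of 2.27. C8-C4 has made 37% of its change in bond order, and N2-C9 has made 32% of its change in bond order. On average the two forming bonds stand at 35% of their change in bond order. The blind forecast that the transition state would be central does not hold: the transition state is early.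

Does charge move between the partners? Partner A has given up 0.05 e of charge at the transition state, and partner B has taken up 0.05 e of charge at the transition state. At the carbon end of partner A we set a charge of -0.42 e on C8 at the reactant end of the path beside a charge of -0.28 e on C8 at the transition state.

Energies are next on the board, so we fix our terms: energies are given in electronic energy at ωB97M-V/def2-TZVP//B3LYP-D3(BJ)/def2-SVP in the gas phase and a barrier is counted from the complex of the two partners, unless something else is named. The frontier orbitals come first. The gap from the HOMO of partner B to the LUMO of partner A at B3LYP-D3(BJ)/def2-SVP, 5.2 eV, is smaller than the gap from the HOMO of partner A to the LUMO of partner B at B3LYP-D3(BJ)/def2-SVP, 6.5 eV.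

What does it cost to bend the partners into their shapes at the top of the path? The electronic distortion energy of partner B at B3LYP-D3(BJ)/def2-SVP in the gas phase, 10.3 kcal/mol, is smaller than that of partner A, 21.6 kcal/mol. Against that cost stands an electronic interaction energy of -15.1 kcal/mol between the two distorted partners at the transition state at B3LYP-D3(BJ)/def2-SVP in the gas phase.

Does a continuum medium move the climb? Going from the gas phase to the SMD (solvation model based on density) continuum model of acetonitrile at B3LYP-D3(BJ)/def2-SVP, in electronic energy, moves the barrier, counted from the separated molecules, by 0.2 kcal/mol: the two values count as about the same. For a second medium, going from the gas phase to the SMD (solvation model based on density) continuum model of toluene at B3LYP-D3(BJ)/def2-SVP, in electronic energy, moves the barrier, counted from the separated molecules, by 0.1 kcal/mol: the two values count as about the same.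

Across the whole path we have a reaction energy that comes to -33.9 kcal/mol between the minima at the two ends of the path, in electronic energy at ωB97M-V/def2-TZVP//B3LYP-D3(BJ)/def2-SVP in the gas phase.

Now the climb itself, the last number we write on the board. With the saddle point and the minima on both sides kept as optimised at B3LYP-D3(BJ)/def2-SVP, the barrier in electronic energy above the complex of the two partners in the gas phase comes to 21.4 kcal/mol at B3LYP-D3(BJ)/def2-SVP, 23.2 kcal/mol at B3LYP-D3(BJ)/def2-TZVP, 21.8 kcal/mol at PBE0-D3(BJ)/def2-TZVP, 24.3 kcal/mol at ωB97X-D/def2-SVP and 24.2 kcal/mol at ωB97M-V/def2-TZVP. The blind forecast of 19.0 kcal/mol for the barrier in electronic energy above the complex of the two partners at ωB97M-V/def2-TZVP//B3LYP-D3(BJ)/def2-SVP in the gas phase was 5.2 kcal/mol too low.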